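Which bonds change in the step `CC1(O)C[CH:4](C)[C:9]1(C)[NH2:3]>>[H]/[N:3]=[C:9](\C)C(C)(O)C[CH2:4]C`, and what barrier does it have?

The step starts from `C[CH:4]1CC(C)(O)[C:9]1(C)[NH2:3]`, a cyclobutane with an amino group and a methyl group on C9, and a methyl group and one hydrogen on the neighbouring ring atom C4. The steps of its class are taken from two public data sets and computed anew: those in which the same pattern of bonds between the same elements forms, breaks and changes in order.

C9 bears no hydrogen: its four bonds go to N3, to the methyl group, to C4 and to the ring carbon that carries a hydroxy group and a second methyl group. The remaining ring atom is a methylene group, which links that carbinol carbon to C4. N3 is the nitrogen of a primary amine and carries two hydrogens, one of them H3. As drawn, H3 stands two bonds from C9 and three bonds from C4. Neither structure carries a formal charge, and reactant and product are isomers. The hydroxy group, the carbinol carbon and the ring methylene group have no bond on the list of changes.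

Two bonds break, one forms and one changes its order. N3-H3 breaks, and H3 passes from N3 to C4, where C4-H3 forms. C4-C9 breaks, and this opens the four-membered ring. C9-N3 rises to a double bond. At the saddle point the reacting atoms C4, C9, N3 and H3 form a ring of four atoms.

The product `[H]/[N:3]=[C:9](\C)C(C)(O)C[CH2:4]C` is an open-chain imine: its carbinol carbon now bears a propyl chain with C4 as the middle carbon, C4 bears two hydrogens, and N3 bears one.

Barriers from the minimum at the reactant end of the path, in electronic energy, in the gas phase, on geometries optimised at B3LYP-D3(BJ)/def2-SVP. At B3LYP/def2-SVP this step's barrier is 82.9 kcal/mol, at B3LYP-D3(BJ)/def2-SVP 82.9 kcal/mol: a move by 0.0 kcal/mol. Its class, 175 steps computed alike, has a median of 0.0 kcal/mol for that change, with eight of ten from -0.5 kcal/mol to +0.6 kcal/mol: this step lies inside that span. Between B3LYP/def2-SVP and B3LYP-D3(BJ)/def2-SVP the class's median move is small, 0.0 kcal/mol: on a next step of this class computed alike it is the allowance that counts: 0.6 kcal/mol around the barrier at B3LYP/def2-SVP with the median added, as in eight of ten or more of these steps. For this step too the sum came within the allowance: 82.9 kcal/mol, 0.0 kcal/mol from its barrier at B3LYP-D3(BJ)/def2-SVP; with nothing added the two barriers lie 0.0 kcal/mol apart; this step is itself among the 175 steps counted.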